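`C/[CH:3]=[C:9](/C)N.[H]/N=[CH:2]\[NH:5]C`

Bonds to keep track of here: C2-C9, N5-C3, N5-C2 and C9-C3, in `C/[CH:3]=[C:9](/C)N.[H]/N=[CH:2]\[NH:5]C>>[H]/N=[CH:2]\[C@:9](C)(N)[C@H:3](C)[NH:5]C`. Sorted by what happens to the bonds, this step stands with steps that start from two molecules, from a public data set, recomputed alike, in which likewise a carbon-carbon bond forms, a carbon-nitrogen bond forms, a carbon-nitrogen bond breaks and a carbon-carbon double bond becomes a single bond. In the steps of one class the same bonds change and the same ones share an atom; the members have at most 10 non-hydrogen atoms.

Notes on the partners. The enamine has its double bond between C3 and C9: C3 carries one hydrogen and a methyl group, and C9 carries a methyl group and a primary amino group. The other molecule is a formamidine: C2 carries one hydrogen, a double bond to an imine nitrogen that bears its own hydrogen, and a single bond to N5, while N5 carries one hydrogen and a methyl group. Two bonds form and one breaks. C2-C9 forms, joining the formamidine carbon to the enamine carbon that holds the amino group. N5-C3 forms at the other enamine carbon. N5-C2 breaks, and C9-C3 drops to a single bond. At the saddle point, C2, C9, C3 and N5 are the reacting atoms, in a ring of four atoms. In the product, C9 bears C2, C3, a methyl group and an amino group. C3 bears N5, C9, a methyl group and one hydrogen, and C2 bears C9 in the position N5 held. C9 and C3 are both stereocentres as drawn.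

On geometries from B3LYP-D3(BJ)/def2-SVP throughout: electronic energies in the gas phase, with barriers from the separated molecules. From M06-2X/def2-TZVP to ωB97M-V/def2-TZVP this step's barrier goes from 68.0 kcal/mol to 67.2 kcal/mol: by -0.8 kcal/mol. The class's own record, 217 steps computed alike: a median move of -0.9 kcal/mol, eight of ten from -2.0 kcal/mol to +0.2 kcal/mol: this step lies inside that span. The class's median move, -0.9 kcal/mol, is smaller than the allowance, so it is the allowance that counts; what carries over to a next step computed alike is the barrier at M06-2X/def2-TZVP plus the class's median, with an allowance of 1.1 kcal/mol, as an estimate of the barrier at ωB97M-V/def2-TZVP: in the class itself that held for eight of ten or more of the steps. On this step itself the barrier at M06-2X/def2-TZVP lies 0.8 kcal/mol from the one at ωB97M-V/def2-TZVP; the median added brings it to 67.1 kcal/mol, 0.1 kcal/mol away: within the allowance. This step is one of the 217 steps counted.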